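Notes on this one, groups at the reacting atoms to begin with: `Clc1ccccc1[C:4]#[N+:5][O-:7].COC(=O)[C:1]#[C:3]C(F)(F)F>>COC(=O)[c:1]1[o:7][n:5][c:4](-c2ccccc2Cl)[c:3]1C(F)(F)F`.

As drawn, from left to right, this step is a 1,3-dipolar cycloaddition of a nitrile oxide to an alkyne.

On the left stands `[O-:7][N+:5]#[C:4]c1ccccc1Cl`. C4 carries a phenyl ring with a chlorine on the ring carbon next to the point of attachment, and the chain of atoms is C4, N5, O7, with a triple bond C4-N5, a single bond N5-O7, a formal plus on N5 and a formal minus on O7. Its partner is `COC(=O)[C:1]#[C:3]C(F)(F)F`, with a carbon-carbon triple bond C3-C1 and a different group at each end: C1 carries the methyl ester through the carbonyl carbon, and C3 carries the trifluoromethyl group. Neither alkyne carbon has a hydrogen on it.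

Two bonds form, one carbon-carbon and one carbon-oxygen: C4-C3 is a new bond, and O7-C1 is a new bond. The result is `COC(=O)[c:1]1[o:7][n:5][c:4](-c2ccccc2Cl)[c:3]1C(F)(F)F`, with a ring of five atoms in the sequence O7, N5, C4, C3, C1. In that ring the trifluoromethyl group and the chlorophenyl group stand on neighbouring carbons, and the ester group stands on the carbon bonded to the ring oxygen. C4-N5 and C3-C1, each triple in its reactant, are ring bonds in the product as drawn, and N5 and O7 carry no formal charge there.

The structures are the gas-phase ones throughout, and a solvent model is laid on them in single-point calculations; the zero of every barrier is the separated molecules; every barrier here is an electronic energy at B3LYP-D3(BJ)/def2-SVP.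

This step's barrier is 4.9 kcal/mol in the gas phase and 5.5 kcal/mol in a conductor-like polarizable continuum model of toluene; the shift with the change of medium is +0.6 kcal/mol.

In the class as counted, 285 steps, a median shift of +1.1 kcal/mol is found, and a span of +0.6 kcal/mol to +1.6 kcal/mol for eight of ten; this step is one of the counted; it lies at the lower edge of that span.

Should a further step of the class come up, the estimate of the barrier in the conductor-like model of toluene is the value in the gas phase plus 1.1 kcal/mol; the margin that goes with the estimate is 0.5 kcal/mol, the farthest that the span runs from its median; no error of a continuum model is in that margin, only the spread of the shift.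

Taking this step as the case, 4.9 kcal/mol plus 1.1 kcal/mol is 6.0 kcal/mol; the calculation in the conductor-like model of toluene gives 5.5 kcal/mol, and that leaves 0.5 kcal/mol, inside the margin; the barrier in the gas phase, left as it is, lies 0.6 kcal/mol from the value computed in the conductor-like model of toluene.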